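`COC(=O)[C:4](C#N)=[N+:7]=[N-:2].CO[CH:3]=[CH2:8]`

Notes to self: diazo compound plus enol ether, one step.

Start with what sits where. C4 is the diazo carbon: it carries a methyl ester group and a cyano group, so it has no hydrogen. It is double-bonded to N7, which bears the formal plus charge, and N7 is double-bonded to the terminal N2, which bears the formal minus charge. The partner is a two-carbon alkene. C3 carries a methoxy group and one hydrogen, and C8 is the bare methylene end.

The step as drawn: `COC(=O)[C:4](C#N)=[N+:7]=[N-:2].CO[CH:3]=[CH2:8]>>COC(=O)[C@@:4]1(C#N)[N:7]=[N:2][CH2:8][C@@H:3]1OC`

Now read across the arrow. C4 is bonded to C3 in the product, and N2 is bonded to C8, so the two ends of the chain C4, N7, N2 have linked to the two alkene carbons. Two bonds form in the same step, C4-C3 and N2-C8. C4-N7 drops to a single bond, and C3-C8 drops to a single bond. The product is a ring of five atoms as drawn, running C4, N7, N2, C8, C3 and back to C4. Its two nitrogens are joined by a double bond and carry no formal charges. C3 is the carbon bonded to C4, so the ester, the cyano and the methoxy groups stand on neighbouring ring atoms, and the methylene C8 sits between C3 and N2. C4 and C3 are both stereocentres as drawn. The calculation describes the ester carbonyl group as s-trans to the reacting C4-N7 double bond in the transition state, and at the saddle point the reacting atoms form a ring of five atoms.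

Each number in a solvent rests on single points at the gas-phase geometries, in electronic energy at B3LYP-D3(BJ)/def2-SVP, and is set against the gas phase; the barrier is counted from the complex of the two partners; up to 0.5 kcal/mol counts as about the same.

For this step the calculation gives a barrier of 23.0 kcal/mol in the gas phase.

The saddle point in question is the one at which C4-C3 and N2-C8 form.

In acetonitrile the conductor-like model lowers the barrier by 1.2 kcal/mol and SMD lowers it by 2.2 kcal/mol.

In toluene the conductor-like model lowers the barrier by 0.6 kcal/mol and SMD lowers it by 1.2 kcal/mol.

In the conductor-like model the barrier comes out 0.6 kcal/mol lower in acetonitrile than in toluene.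

Charges are IAO charges.

The labelled atoms are C4 with its ester and cyano groups, N7 and N2 of the diazo unit, and C3 and C8 of the alkene; at them C4-C3 and N2-C8 form, and C4-N7 and C3-C8 drop to a single bond.

The labelled atoms bear 0.25 e less charge, whatever its sign, at the transition state than at the reactant end of the path.

Take 100 steps computed alike whose labelled atoms bear over 0.10 e less charge, signs aside, at the transition state: acetonitrile in the conductor-like model lowers the barrier in 31 of them, leaves it about the same in 36 and raises it in 33; this step is among the 31 with the lower barrier; in SMD acetonitrile lowers this step's barrier.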